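`CN(C)C(=O)[CH:9]=[N+:7]=[N-:8].C[C:5]#[C:2]Br`

Let us begin with what stands on the board. On the left, C9 carries one hydrogen and a dimethylamide group, and it is bonded to N7, which is bonded to the terminal N8. On the right, C5 and C2 share a triple bond; C5 bears a methyl group and C2 bears a bromine. Here is the reaction as drawn: `CN(C)C(=O)[CH:9]=[N+:7]=[N-:8].C[C:5]#[C:2]Br>>CN(C)C(=O)[C@H:9]1[N:7]=[N:8][C:5](C)=[C:2]1Br`.

The step drawn here, read from left to right, is a 1,3-dipolar cycloaddition of a diazo compound to an alkyne.

The new bonds are C9-C2 and N8-C5, so a five-membered ring closes. C9-N7 drops to a single bond, and C2-C5 goes from a triple to a double bond.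

How hard should this be? The forecaster reasoned that the amide carbonyl would pull electron density from C9 and leave the dipole sluggish. It reasoned that the methyl and the bromine would hinder the approach of the two fragments. The forecaster expected a barrier somewhat above that of a simple diazo compound and a terminal alkyne. The forecaster expected the step to run downhill because two new ring bonds and two ring double bonds would replace a triple bond and a cumulated diazo linkage.

First a convention for the board: barriers are counted from the separated molecules; unless something else is named they are given in electronic energy, in the gas phase, at ωB97M-V/def2-TZVP//B3LYP-D3(BJ)/def2-SVP. For our saddle point the calculation gives a barrier in electronic energy above the separated molecules at ωB97M-V/def2-TZVP//B3LYP-D3(BJ)/def2-SVP in the gas phase that comes to 20.0 kcal/mol. The blind forecast of 18.0 kcal/mol for the barrier in electronic energy above the separated molecules at ωB97M-V/def2-TZVP//B3LYP-D3(BJ)/def2-SVP in the gas phase came out 2.0 kcal/mol too low, which counts as a hit.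

Now we move the zero. Our saddle point also comes with a barrier in electronic energy above the complex of the two partners at ωB97M-V/def2-TZVP//B3LYP-D3(BJ)/def2-SVP in the gas phase that comes to 26.2 kcal/mol. We can also look at the gap between the two zeros directly. Counted from the complex of the two partners the barrier in electronic energy at B3LYP-D3(BJ)/def2-SVP in the gas phase is 8.8 kcal/mol higher than counted from the separated molecules. The depth of the complex is no sharp number here: in a double-zeta basis close partners borrow each other's basis functions, and that lowers both the complex and the transition state by a few kcal/mol against the separated molecules.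

The same geometries can be rescored with other methods, so let us write them in a column. The barrier in electronic energy above the separated molecules in the gas phase, always with the saddle point and the minima on both sides as optimised at B3LYP-D3(BJ)/def2-SVP, comes to 15.1 kcal/mol at B3LYP-D3(BJ)/def2-SVP, 18.6 kcal/mol at M06-2X/6-31G(d), 17.8 kcal/mol at PBE0-D3(BJ)/def2-TZVP, 22.8 kcal/mol at ωB97X-D/def2-TZVP and 20.0 kcal/mol at ωB97M-V/def2-TZVP. Take the shifts one at a time. Set against B3LYP-D3(BJ)/def2-SVP, M06-2X/6-31G(d)//B3LYP-D3(BJ)/def2-SVP raises the barrier, counted from the separated molecules, by 3.5 kcal/mol, both in electronic energy in the gas phase. Next on the board, set against B3LYP-D3(BJ)/def2-SVP, PBE0-D3(BJ)/def2-TZVP//B3LYP-D3(BJ)/def2-SVP raises the barrier, counted from the separated molecules, by 2.6 kcal/mol, both in electronic energy in the gas phase. Then, set against B3LYP-D3(BJ)/def2-SVP, ωB97X-D/def2-TZVP//B3LYP-D3(BJ)/def2-SVP raises the barrier, counted from the separated molecules, by 7.7 kcal/mol, both in electronic energy in the gas phase.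

Where does the step lead? For the product ring the calculation reports a reaction energy of -46.1 kcal/mol in electronic energy between the minima at the two ends of the path at ωB97M-V/def2-TZVP//B3LYP-D3(BJ)/def2-SVP in the gas phase. Beside it we write a reaction energy of -41.3 kcal/mol in electronic energy between the minima at the two ends of the path at B3LYP-D3(BJ)/def2-SVP in the gas phase. The third entry is a reaction energy of -54.5 kcal/mol in electronic energy between the separate, relaxed molecules of the two sides at ωB97M-V/def2-TZVP//B3LYP-D3(BJ)/def2-SVP in the gas phase. The blind forecast of -46.0 kcal/mol for the reaction energy in electronic energy between the separate, relaxed molecules of the two sides at ωB97M-V/def2-TZVP//B3LYP-D3(BJ)/def2-SVP in the gas phase came out 8.5 kcal/mol too high.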